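At the reactant end of the path stands `[BH3-][O+]=C[C@@H](C)O[Si](C)(C)C`, in which boron and the carbonyl oxygen are already joined. The step under discussion is drawn, with its reacting atoms labelled, as `C[C@@H](O[Si](C)(C)C)[CH:1]=[O+:8][BH3-:6]>>C[C@@H](O[Si](C)(C)C)[CH2:1][O:8][BH2:6]`. On the left, O8 carries a formal positive charge and a double bond to C1, while B6 carries a formal negative charge and three hydrogens, among them H6. C1 itself holds one hydrogen and is attached to a stereocentre, which bears a methyl group, a hydrogen and a trimethylsilyloxy group. On the right, C1 holds two hydrogens, one of them the former H6, O8 is a neutral oxygen between C1 and B6, and B6 is a neutral boron with two hydrogens.

As drawn, from left to right, this step is a hydride shift from boron to carbon in the Lewis adduct of a borane and a carbonyl compound.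

The drawing fixes which bonds are involved. H6-C1 forms, B6-H6 breaks and C1-O8 drops to a single bond. The stereocentre, its methyl group and its trimethylsilyloxy group are drawn alike on both sides, and the configuration there is the same in the two drawings. What the drawing leaves open is where on the path the transition state stands, how high it stands, and what the bonds to H6 look like along the way.

Two conventions apply to everything below. Throughout, read every energy as electronic energy at B3LYP-D3(BJ)/def2-SVP in the gas phase unless the sentence names something else, and every barrier as measured from the minimum at the reactant end of the path. Likewise, bond orders are Wiberg bond orders in the IAO basis.

Where on the path does the transition state lie? 1% of the stretch of the path in which the bonds change lies before the transition state. How high does it stand? The climb comes out as a barrier of 14.6 kcal/mol above the minimum at the reactant end of the path, in electronic energy at B3LYP-D3(BJ)/def2-SVP in the gas phase. Beside it stands a barrier of 12.9 kcal/mol above the minimum at the reactant end of the path, in electronic energy at ωB97M-V/def2-TZVP//B3LYP-D3(BJ)/def2-SVP in the gas phase. By how much have the bonds to H6 changed at that transition state? The two forming and breaking bonds have made 5% of their change in bond order at the transition state, on average: by that measure (under 40% early, over 60% late) it is early; where it lies on the way, in per cent of the stretch, is another measure. Along the path the bonds change in one stage.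

The atoms to watch are H6, C1 and B6, and the two distances that link them: H6-C1 on the side of the carbon, B6-H6 on the side of the boron. 1% of the way along the stretch of the path in which the bonds change the electronic energy at B3LYP-D3(BJ)/def2-SVP in the gas phase lies 14.6 kcal/mol above the minimum at the reactant end of the path; H6-C1 measures 2.11 Å (bond order 0.06), B6-H6 measures 1.24 Å (0.88). H6-C1 and B6-H6 are again the bonds to read at the next point. 48% of the way along that stretch the energy lies at -2.3 kcal/mol; H6-C1 measures 1.28 Å (bond order 0.57), B6-H6 measures 1.45 Å (0.32). At 48% of that stretch the path is not yet at its end: the energy there lies 36.9 kcal/mol above the minimum at the product end of the path. The calculation gives a reaction energy between the minima at the two ends of the path, in electronic energy at B3LYP-D3(BJ)/def2-SVP in the gas phase that comes to -39.2 kcal/mol.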